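Which bonds have to be made and which broken on the way across `C[CH:4]=[N+:7]=[N-:5].CN(C)C(=O)[C:3]#[N:2]>>CN(C)C(=O)[C:3]1=[N:2][N:5]=[N:7][C@@H:4]1C`? As drawn, from left to right, this step is a 1,3-dipolar cycloaddition of a diazo compound to a nitrile.

What is new on the product side? Two bonds form. C4-C3 joins the diazo carbon to the nitrile carbon, and N5-N2 joins the terminal nitrogen of the diazo group to the nitrile nitrogen.

What is gone? No atom leaves its partner. The double bond C4-N7 drops to a single bond, and the triple bond C3-N2 stands as a double bond in the product.

What are the molecules on the left? The diazo compound has a methyl group and a hydrogen on C4, a formal positive charge on N7 and a formal negative charge on N5. The nitrile has its carbon, C3, bound to the carbonyl carbon of a dimethylamide group.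

And on the right? One molecule stands there, with a ring of five atoms: C3, N2, N5, N7 and C4, three nitrogens in a row, and no formal charge. A double bond joins N5 and N7 in this ring. C4 bears the methyl group, the hydrogen, N7 and C3, and is drawn as a stereocentre of one configuration. C3 bears the dimethylamide group, N2 and C4.

A reaction energy is the difference between the separate, relaxed molecules of the two sides; all energies are electronic energies in the gas phase; one set of geometries, optimised at B3LYP-D3(BJ)/def2-SVP, serves both levels. This step's reaction energy reads -16.6 kcal/mol at M06-2X/def2-TZVP and -20.9 kcal/mol at ωB97M-V/def2-TZVP, a shift of -4.3 kcal/mol. Among the 63 steps counted for this class, the shift has its median at -4.5 kcal/mol; -5.3 kcal/mol to -3.9 kcal/mol holds eight of ten; this step is among those counted and lies inside that span. Given a further step of the class, take 4.5 kcal/mol off its reaction energy at M06-2X/def2-TZVP to estimate the one at ωB97M-V/def2-TZVP, allowing 0.8 kcal/mol (how far the span above reaches from its median); the margin is on the shift between the two levels alone, not on how accurate either level is. For this step the rule yields -16.6 kcal/mol less 4.5 kcal/mol, that is -21.1 kcal/mol, against -20.9 kcal/mol at ωB97M-V/def2-TZVP; the difference, 0.2 kcal/mol, is inside the margin.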